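`C=CC[N+:5](=[CH2:1])[O-:8].C1CC1[C:6]#[CH:9]`

Where do the new bonds C1-C6 and O8-C9 have to be made, and which bonds give up order for them, in `C=CC[N+:5](=[CH2:1])[O-:8].C1CC1[C:6]#[CH:9]>>C=CC[N:5]1[CH2:1][C:6](C2CC2)=[CH:9][O:8]1`? The step drawn here, read from left to right, is a 1,3-dipolar cycloaddition of a nitrone to an alkyne.

Walk through it with me, one molecule at a time. Take the nitrone `C=CC[N+:5](=[CH2:1])[O-:8]`. Its centre is N5, which carries a positive formal charge. N5 has three neighbours: C1 through a double bond, O8 through a single bond, and an allyl group through its methylene carbon. O8 carries the negative formal charge and has no other neighbour. C1 is a methylene end, with two hydrogens and nothing else on it. The allyl group ends in a carbon-carbon double bond of its own, and that double bond stands unchanged in the product.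

Now the alkyne `[CH:9]#[C:6]C1CC1`. What sits on its two reacting carbons? C6 bears a cyclopropyl group, a three-membered ring joined to the triple bond through one ring carbon. C9 is the terminal carbon and bears one hydrogen.

Which atom goes to which? Read the product `C=CC[N:5]1[CH2:1][C:6](C2CC2)=[CH:9][O:8]1` and you have the answer. C1 is bonded to C6, the carbon with the cyclopropyl group, and O8 is bonded to C9, the carbon with the hydrogen. Two bonds form, then: C1-C6 and O8-C9. Does anything break? As drawn, no bond is lost. C1-N5 drops to a single bond, and C6-C9 goes from a triple bond to a double bond. N5 and O8 are joined by a single bond on both sides of the arrow.

What does the product look like? It has a five-membered ring, running from N5 to C1, C6, C9 and O8 and back to N5. It holds one carbon-carbon double bond, between C6 and C9. The formal charges are gone. The allyl group is still on N5, now a neutral ring nitrogen, and the cyclopropyl group is still on C6. C1 keeps its two hydrogens, and C9 keeps its one.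

Between the two ends lies the saddle point, where C1, C6, C9, O8 and N5 form a ring of five atoms. Counted from the complex of the two partners, the energies are electronic, at B3LYP-D3(BJ)/def2-SVP in the gas phase; how far a bond has come is measured by the share made of its change in Wiberg bond order from end to end of the path. 16.1 kcal/mol is the barrier, -42.7 kcal/mol the reaction energy. At the saddle point C1-C6 measures 2.20 Å (bond order 0.33) and O8-C9 measures 2.12 Å (bond order 0.32). On the mean the two forming bonds have come 31% of their way at the saddle point; the 223 steps of its class computed alike show a median of 31%, eight of ten between 28% and 33%: this step lies inside that span. These steps split at their median reaction energy, -43.3 kcal/mol: the more downhill half has its saddle points at a median of 29%, the other half at 32%: in this class the bonds have come less far at the saddle points of the more downhill steps; this step is of the less downhill half. From class to class: of the 87 classes computed alike, the third whose median reaction energies are the most downhill (-107.9 kcal/mol to -31.5 kcal/mol) has its classes' saddle points at a median of 27%, the middle third 39%, the third at the uphill end (-9.5 kcal/mol to +39.7 kcal/mol) 51%; this step's class, at -43.3 kcal/mol, is of the first third; for related steps textbooks know this direction, the more downhill the earlier the saddle point, as the Hammond postulate. Within 3 points of the median of this step's class: there lie eight of ten or more of its steps, and so much a next step of the class has to allow for; less far the more downhill that next step is.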